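Let us begin with what sits on the atoms that will react. On the board we have `[N-:5]=[N+:4]=[O:7]` and `COCC[C:2]#[CH:3]`. The alkyne carbon C2 carries a chain of two methylene groups that ends in a methoxy group, and its neighbour C3 carries one hydrogen. The ether oxygen stands two carbons away from C2. The three-atom partner is nitrous oxide, with O7 at one end, N5 at the other and N4 between them. As drawn, N4 has a positive formal charge and N5 a negative one. Neither O7 nor N5 carries a substituent. The two ends differ in their element, and the two alkyne carbons differ in the chain on C2.

We can lay this partner across the triple bond in two ways, and each way builds a ring of five atoms from O7, N4, N5, C2 and C3. One way, drawn as `[N-:5]=[N+:4]=[O:7].COCC[C:2]#[CH:3]>>COCC[c:2]1[o:7][n:4][n:5][cH:3]1`, forms O7-C2 and N5-C3 and gives `COCCc1cnno1`. We call it the substituted carbon at oxygen path. The other way, drawn as `[N-:5]=[N+:4]=[O:7].COCC[C:2]#[CH:3]>>COCC[c:2]1[n:5][n:4][o:7][cH:3]1`, forms O7-C3 and N5-C2 and gives `COCC[c:2]1[cH:3][o:7][n:4][n:5]1`. We call it the substituted carbon at nitrogen path. Each path makes two new bonds. One product has the chain-bearing C2 bonded to O7, and the other has it bonded to N5.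

What should we look for from the structures alone? The forecaster reasoned that O7 would be the electrophilic end of the dipole and N5 the nucleophilic end, which is probably mistaken: in nitrous oxide the terminal nitrogen is usually the electrophilic end and the oxygen the nucleophilic one. It reasoned that the alkyne would act through its filled orbital on the empty orbital of the dipole. The forecaster thought that the chain would push density from C2 toward C3, which would put the larger orbital lobes on C3. The forecaster expected that O7 would seek C3 and that N5 would pair with C2. The forecaster expected that the substituted carbon at nitrogen path would have the lower barrier. The forecaster reasoned that the chain was a weak group and that both ends of the dipole were small; it judged that this would limit the gap between the two barriers.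

Unless something else is named, barriers are counted from the separated molecules and given in electronic energy, in the gas phase, at ωB97M-V/def2-TZVP//B3LYP-D3(BJ)/def2-SVP. On the question of direction, the blind forecast that the substituted carbon at nitrogen path would have the lower barrier does not hold: the barrier in electronic energy above the separated molecules at ωB97M-V/def2-TZVP//B3LYP-D3(BJ)/def2-SVP in the gas phase on the substituted carbon at oxygen path, 28.3 kcal/mol, is lower than that on the substituted carbon at nitrogen path, 29.9 kcal/mol. The blind forecast of 1.5 kcal/mol for the gap by which the substituted carbon at nitrogen path would lie below the other, both barriers taken in electronic energy above the separated molecules at ωB97M-V/def2-TZVP//B3LYP-D3(BJ)/def2-SVP in the gas phase, came out 3.1 kcal/mol too large.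

The two barriers now stand on the board side by side. The substituted carbon at oxygen path is favoured over the substituted carbon at nitrogen path, of the paths computed, and the barrier in electronic energy above the separated molecules at ωB97M-V/def2-TZVP//B3LYP-D3(BJ)/def2-SVP in the gas phase of the substituted carbon at oxygen path lies 1.6 kcal/mol below that of the substituted carbon at nitrogen path.

Next we go back along each path to the saddle point itself. At each transition state the reacting atoms form a ring of five atoms, the same O7, N4, N5, C2 and C3 that we drew. The bond orders are of Wiberg's kind, in the IAO basis and the charges are IAO charges, at B3LYP-D3(BJ)/def2-SVP. The transition state is early in both paths.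

How far have the new bonds come? We take one path at a time. O7-C2 has covered 22% of the way to its product bond order at the transition state of the substituted carbon at oxygen path, and N5-C3 has covered 31% of the way to its product bond order. O7-C3 has covered 25% of the way to its product bond order at the transition state of the substituted carbon at nitrogen path, and N5-C2 has covered 30% of the way to its product bond order.

Turning to the alkyne carbons, the calculation shows C2 with a charge of 0.03 e at the transition state of the substituted carbon at oxygen path, beside C3 with a charge of -0.22 e. The other saddle point has C3 with a charge of -0.18 e at the transition state of the substituted carbon at nitrogen path, beside C2 with a charge of -0.02 e. For the ends of the nitrous oxide unit, the two paths are about the same in the charge on O7 and the charge on N5, all at the transition state.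

Past the saddle points we reach the two rings, and there the reaction energy in electronic energy between the separate, relaxed molecules of the two sides at ωB97M-V/def2-TZVP//B3LYP-D3(BJ)/def2-SVP in the gas phase on the substituted carbon at nitrogen path, -46.0 kcal/mol, and that on the substituted carbon at oxygen path, -46.9 kcal/mol, are about the same.

One last comparison takes the two barriers with the method that produced the geometries. The barrier in electronic energy above the separated molecules at B3LYP-D3(BJ)/def2-SVP in the gas phase on the substituted carbon at oxygen path, 22.9 kcal/mol, is lower than that on the substituted carbon at nitrogen path, 24.4 kcal/mol.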